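How does this ring lose its nitrogen, and how high is the barrier on the way?

Good question, and the drawing already tells you a lot, so start with `CC(=O)[C@@H:7]1[CH:1]=[CH:3][CH2:6][N:5]=[N:8]1` and read what sits on each reacting atom. C7 carries the acetyl group and one hydrogen, and it is bonded to N8 on one side and to C1 on the other. C6 is a plain methylene, bonded to N5 and to C3. The ring has six atoms. It holds two double bonds, C1-C3 between the carbons and N5-N8 between the nitrogens.

Now look at where this must end: the products are `[CH2:6]=[CH:3]/[CH:1]=[CH:7]/C(C)=O` and `[N:5]#[N:8]`. To reach them, C7-N8 and C6-N5 break. C7-C1 rises to a double bond, and so does C3-C6. C1-C3 drops to a single bond, and N5-N8 becomes the triple bond of dinitrogen. The acetyl group stays on C7, which is now one end of a diene.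

What should happen, going by the structures alone? One would expect a retro-Diels-Alder fragmentation. The forecaster reasoned that the expulsion of dinitrogen should make the step strongly downhill, so the transition state should sit early. The forecaster argued that the acetyl carbonyl could delocalize the character developing at C7, so C7-N8 should stretch first and C6-N5 should follow. It reasoned that an open diazenyl species would have no reason to persist, so the path should run in one stage with no intermediate. The forecaster reasoned that the conjugation of the acetyl group should lower the barrier somewhat, and it guessed a figure for that barrier.

Now leave the expectations and walk the path. One note on the numbers comes along with us: what follows is electronic energy at B3LYP-D3(BJ)/def2-SVP in the gas phase wherever nothing else is named, with each barrier counted from the minimum at the reactant end of the path. For the bonds, charges are IAO charges and bond orders are Wiberg bond orders in the IAO basis.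

Begin near the reactant end and keep your eye on the two bonds that break. 1% into the stretch of the path in which the bonds change, the electronic energy at B3LYP-D3(BJ)/def2-SVP in the gas phase stands at 1.6 kcal/mol above the minimum at the reactant end of the path; C7-N8 is 1.60 Å long (bond order 0.86), C6-N5 is 1.52 Å long (0.93). These two lengths are the ones to watch all the way along.

Where does the transition state lie? The transition state lies at 27% of the stretch of the path in which the bonds change. And what do the two bonds look like at that spot? 27% into the stretch of the path in which the bonds change, the electronic energy at B3LYP-D3(BJ)/def2-SVP in the gas phase stands at 6.6 kcal/mol above the minimum at the reactant end of the path; C7-N8 is 1.93 Å long (bond order 0.53), C6-N5 is 1.67 Å long (0.72).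

Now to your question about height. The climb to that saddle point comes out as a 6.6 kcal/mol barrier in electronic energy above the minimum at the reactant end of the path at B3LYP-D3(BJ)/def2-SVP in the gas phase. Beside it stands a 10.9 kcal/mol barrier in electronic energy above the minimum at the reactant end of the path at ωB97M-V/def2-TZVP//B3LYP-D3(BJ)/def2-SVP in the gas phase. The blind forecast of 24.0 kcal/mol for the barrier in electronic energy above the minimum at the reactant end of the path at B3LYP-D3(BJ)/def2-SVP in the gas phase was 17.4 kcal/mol too high. On the position of the saddle point, the blind forecast that the transition state would be early holds: judged by how far the bond changes have come, the transition state is early.

Do the two breaking bonds change together, or one after the other? C7-N8 is half changed at 32% of the stretch of the path in which the bonds change, and C6-N5 is half changed at 43% of that stretch. The blind forecast that C7-N8 would change before C6-N5 along the path has the numbers leaning its way: they put C7-N8 ahead, though not by enough on every measure for a firm call.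

And how many stages does the path have? The forecast that the path would run in one stage holds: the path has a single stage.

Last, go to the product end of the stretch and look at the same two bonds once more. 98% into the stretch of the path in which the bonds change, the electronic energy at B3LYP-D3(BJ)/def2-SVP in the gas phase stands at 24.8 kcal/mol below the minimum at the reactant end of the path; C7-N8 is 2.51 Å long (bond order 0.05), C6-N5 is 2.49 Å long (0.06).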